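How high is the barrier of this step, when one saddle point can be quoted as several different numbers?

Let us start from the step as drawn, `CO[C@@H:1]([CH:8]=[CH2:5])[CH2:3][C:2](OC)=[CH2:7]>>CO/[CH:1]=[CH:8]/[CH2:5][CH2:7][C:2](OC)=[CH2:3]`. A methoxy group sits on C1, which also carries the vinyl group made of C8 and C5 and is one end of the bond C1-C3. A second methoxy group sits on C2, which is joined to C3 and carries the methylene end C7. The bond C5-C7 forms and the bond C1-C3 breaks. The atoms C5, C8, C1, C3, C2 and C7 make up the ring of six atoms at the transition state, and its shape is a chair.

As drawn, from left to right, this step is a Cope rearrangement.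

From these structures one would expect both methoxy groups to help. The forecaster reasoned that the oxygen on C2 would stabilise the transition state and that the oxygen on C1 would help C1-C3 stretch. It concluded that the barrier should lie below that of the bare hydrocarbon. The forecaster judged that turning a terminal alkene into an internal one with a conjugated oxygen would stabilise the product. It expected a distinctly downhill reaction.

Now for the height itself. For everything below, the level is ωB97M-V/def2-TZVP//B3LYP-D3(BJ)/def2-SVP in the gas phase, the energies are given in electronic energy and a barrier is counted from the reactant at its lowest located minimum, unless something else is named. The step has a barrier of 41.7 kcal/mol above the reactant at its lowest located minimum, in electronic energy at ωB97M-V/def2-TZVP//B3LYP-D3(BJ)/def2-SVP in the gas phase. The blind forecast of 27.0 kcal/mol for the barrier in electronic energy above the reactant at its lowest located minimum at ωB97M-V/def2-TZVP//B3LYP-D3(BJ)/def2-SVP in the gas phase proved 14.7 kcal/mol too low.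

Let us go through the kinds of energy, one rung at a time. The first rung is a barrier of 40.9 kcal/mol above the reactant at its lowest located minimum, in electronic energy with zero-point energy at ωB97M-V/def2-TZVP//B3LYP-D3(BJ)/def2-SVP in the gas phase. The next is a barrier of 40.3 kcal/mol above the reactant at its lowest located minimum, in enthalpy at ωB97M-V/def2-TZVP//B3LYP-D3(BJ)/def2-SVP in the gas phase. The barrier, counted from the reactant at its lowest located minimum, falls by 1.4 kcal/mol when enthalpy takes the place of electronic energy at B3LYP-D3(BJ)/def2-SVP in the gas phase. Free energy brings a barrier of 42.5 kcal/mol above the reactant at its lowest located minimum, in free energy (harmonic, 1 atm) at ωB97M-V/def2-TZVP//B3LYP-D3(BJ)/def2-SVP in the gas phase. The barrier, counted from the reactant at its lowest located minimum, moves by 0.8 kcal/mol when free energy (harmonic, 1 atm) takes the place of electronic energy at B3LYP-D3(BJ)/def2-SVP in the gas phase: the two values count as about the same.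

The treatment of low modes after Grimme gives each vibration an entropy between that of a harmonic oscillator and that of a free rotor, closer to the rotor the softer the vibration, while zero-point energy and enthalpy stay harmonic. That treatment gives a barrier of 41.8 kcal/mol above the reactant at its lowest located minimum, in free energy (low modes after Grimme, 1 atm) at ωB97M-V/def2-TZVP//B3LYP-D3(BJ)/def2-SVP in the gas phase. The standard state comes on the final rung, with a barrier of 42.5 kcal/mol above the reactant at its lowest located minimum, in free energy (harmonic, 1 M) at ωB97M-V/def2-TZVP//B3LYP-D3(BJ)/def2-SVP in the gas phase and a barrier of 41.8 kcal/mol above the reactant at its lowest located minimum, in free energy (low modes after Grimme, 1 M) at ωB97M-V/def2-TZVP//B3LYP-D3(BJ)/def2-SVP in the gas phase.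

Now keep the geometries as they are and change the level. With the saddle point and the minima on both sides kept as optimised at B3LYP-D3(BJ)/def2-SVP, the barrier in electronic energy above the reactant at its lowest located minimum in the gas phase comes to 35.0 kcal/mol at B3LYP-D3(BJ)/def2-SVP, 35.4 kcal/mol at B3LYP-D3(BJ)/def2-TZVP, 38.7 kcal/mol at M06-2X/6-31G(d), 41.1 kcal/mol at ωB97X-D/6-311+G(d,p) and 41.7 kcal/mol at ωB97M-V/def2-TZVP. Set against the geometry's own level, in electronic energy in the gas phase, the change from B3LYP-D3(BJ)/def2-SVP to B3LYP-D3(BJ)/def2-TZVP//B3LYP-D3(BJ)/def2-SVP moves the barrier, counted from the reactant at its lowest located minimum, by 0.4 kcal/mol: the two values count as about the same. The next comparison is this one: in electronic energy in the gas phase, the change from B3LYP-D3(BJ)/def2-SVP to M06-2X/6-31G(d)//B3LYP-D3(BJ)/def2-SVP raises the barrier, counted from the reactant at its lowest located minimum, by 3.7 kcal/mol. One further comparison remains, and in electronic energy in the gas phase, the change from B3LYP-D3(BJ)/def2-SVP to ωB97X-D/6-311+G(d,p)//B3LYP-D3(BJ)/def2-SVP raises the barrier, counted from the reactant at its lowest located minimum, by 6.1 kcal/mol.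

That leaves the question of where the step leads. The path ends with a reaction energy of -11.6 kcal/mol between the minima at the two ends of the path, in electronic energy at ωB97M-V/def2-TZVP//B3LYP-D3(BJ)/def2-SVP in the gas phase. The geometry's own level has a reaction energy of -13.3 kcal/mol between the minima at the two ends of the path, in electronic energy at B3LYP-D3(BJ)/def2-SVP in the gas phase. The step also has a reaction energy of -3.2 kcal/mol between the reactant and the product, each at its lowest located minimum, in electronic energy at ωB97M-V/def2-TZVP//B3LYP-D3(BJ)/def2-SVP in the gas phase. On the energy of the whole step, the blind forecast of -10.0 kcal/mol for the reaction energy in electronic energy between the reactant and the product, each at its lowest located minimum at ωB97M-V/def2-TZVP//B3LYP-D3(BJ)/def2-SVP in the gas phase proved 6.8 kcal/mol too low.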